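Study notes, azide step. Drawn: `O=[N+]([O-])c1ccc([N:2]=[N+:5]=[N-:6])cc1.CO/[CH:3]=[CH:9]/C>>CO[C@@H:3]1[N:6]=[N:5][N:2](c2ccc([N+](=O)[O-])cc2)[C@H:9]1C`. In the azide, N2 carries the para-nitrophenyl ring, N5 is the central nitrogen and N6 is the terminal one. In the alkene, C3 carries the methoxy group and C9 carries the methyl group. The new bonds are N2-C9 and N6-C3, and the product has a five-membered ring of C3, N6, N5, N2 and C9.

As drawn, from left to right, this step is a 1,3-dipolar cycloaddition of an azide to an alkene.

The forecaster reasoned that the nitro group would lower the acceptor level of the azide and the methoxy group would raise the donor level of the alkene. That pairing was expected to bring the barrier below that of a plain alkyl azide with a plain alkene. The methyl group on C9 was expected to add some resistance at the nitrogen bearing the aryl ring. For the overall energy the forecaster reasoned that turning two pi bonds into two new single bonds would release a lot of energy. Against that it expected costs from the azide, from the new ring and from the oxygen losing its conjugation with the double bond.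

Convention for these notes: the setting, unless another is named: electronic energy, ωB97M-V/def2-TZVP//B3LYP-D3(BJ)/def2-SVP, the gas phase, with a barrier measured from the separated molecules. At the saddle point the calculation finds a barrier that comes to 21.7 kcal/mol in electronic energy above the separated molecules at ωB97M-V/def2-TZVP//B3LYP-D3(BJ)/def2-SVP in the gas phase. On that climb, the blind forecast of 18.0 kcal/mol for the barrier in electronic energy above the separated molecules at ωB97M-V/def2-TZVP//B3LYP-D3(BJ)/def2-SVP in the gas phase turned out 3.7 kcal/mol too low.

Now the kinds of energy. With zero-point energy included, the saddle point sits at a barrier that comes to 22.1 kcal/mol in electronic energy with zero-point energy above the separated molecules at ωB97M-V/def2-TZVP//B3LYP-D3(BJ)/def2-SVP in the gas phase. Enthalpy comes next, with a barrier that comes to 21.9 kcal/mol in enthalpy above the separated molecules at ωB97M-V/def2-TZVP//B3LYP-D3(BJ)/def2-SVP in the gas phase. The free energy of activation is the difference in Gibbs free energy between the saddle point and the separated reactants at a given temperature and standard state. The harmonic treatment arrives at a barrier that comes to 34.4 kcal/mol in free energy (harmonic, 1 atm) above the separated molecules at ωB97M-V/def2-TZVP//B3LYP-D3(BJ)/def2-SVP in the gas phase. Treating the low modes differently leaves a barrier that comes to 35.6 kcal/mol in free energy (low modes after Grimme, 1 atm) above the separated molecules at ωB97M-V/def2-TZVP//B3LYP-D3(BJ)/def2-SVP in the gas phase. The standard state is the remaining switch, and the harmonic treatment there gives a barrier that comes to 32.5 kcal/mol in free energy (harmonic, 1 M) above the separated molecules at ωB97M-V/def2-TZVP//B3LYP-D3(BJ)/def2-SVP in the gas phase. The low-mode treatment at that standard state ends on a barrier that comes to 33.7 kcal/mol in free energy (low modes after Grimme, 1 M) above the separated molecules at ωB97M-V/def2-TZVP//B3LYP-D3(BJ)/def2-SVP in the gas phase.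

Same geometries, other levels: the barrier in electronic energy above the separated molecules in the gas phase, always with the saddle point and the minima on both sides as optimised at B3LYP-D3(BJ)/def2-SVP, comes to 14.4 kcal/mol at B3LYP-D3(BJ)/def2-SVP, 12.6 kcal/mol at B3LYP-D3(BJ)/6-31G(d), 17.7 kcal/mol at PBE0-D3(BJ)/def2-TZVP, 19.7 kcal/mol at ωB97X-D/def2-SVP and 21.7 kcal/mol at ωB97M-V/def2-TZVP. Starting from the geometry's own level, from B3LYP-D3(BJ)/def2-SVP to B3LYP-D3(BJ)/6-31G(d)//B3LYP-D3(BJ)/def2-SVP the barrier, counted from the separated molecules, falls by 1.8 kcal/mol; both barriers are in electronic energy in the gas phase. Next, from B3LYP-D3(BJ)/def2-SVP to PBE0-D3(BJ)/def2-TZVP//B3LYP-D3(BJ)/def2-SVP the barrier, counted from the separated molecules, rises by 3.3 kcal/mol; both barriers are in electronic energy in the gas phase. Then, from B3LYP-D3(BJ)/def2-SVP to ωB97X-D/def2-SVP//B3LYP-D3(BJ)/def2-SVP the barrier, counted from the separated molecules, rises by 5.3 kcal/mol; both barriers are in electronic energy in the gas phase.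

Now where the step leads. The path ends with a reaction energy of -27.3 kcal/mol in electronic energy between the minima at the two ends of the path at ωB97M-V/def2-TZVP//B3LYP-D3(BJ)/def2-SVP in the gas phase. The same path also carries a reaction energy of -21.5 kcal/mol in electronic energy between the minima at the two ends of the path at B3LYP-D3(BJ)/def2-SVP in the gas phase. The two sides show a reaction energy of -32.3 kcal/mol in electronic energy between the separate, relaxed molecules of the two sides at ωB97M-V/def2-TZVP//B3LYP-D3(BJ)/def2-SVP in the gas phase. The blind forecast of -25.0 kcal/mol for the reaction energy in electronic energy between the separate, relaxed molecules of the two sides at ωB97M-V/def2-TZVP//B3LYP-D3(BJ)/def2-SVP in the gas phase turned out 7.3 kcal/mol too high.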